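`C/[CH:8]=[CH:3]/[CH:6]=[CH2:5].O=C1C=CC(=O)[CH:2]=[C:4]1Br`

The question is how the group on C8 of the diene changes the barrier of its cycloaddition to a brominated quinone, and which other quantity changes along with that barrier.

The methyl member is drawn as `C/[CH:8]=[CH:3]/[CH:6]=[CH2:5].O=C1C=CC(=O)[CH:2]=[C:4]1Br>>C[C@@H:8]1[CH:3]=[CH:6][CH2:5][C@H:2]2C(=O)C=CC(=O)[C@@:4]12Br`. In the diene `C/[CH:8]=[CH:3]/[CH:6]=[CH2:5]`, C5 is a methylene end and C8 is the other end, the carbon that carries the methyl group. C6 and C3 are the two inner carbons. In the dienophile `O=C1C=CC(=O)[CH:2]=[C:4]1Br`, C4 carries the bromine and C2 carries a hydrogen, and each of the two stands next to a carbonyl carbon of the ring.

Two bonds form, C5-C2 and C8-C4, and the reacting atoms make a ring of six atoms at the transition state. C6-C3 rises to a double bond. C5-C6, C3-C8 and C2-C4 each drop to a single bond.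

The quinone stays the same from member to member, and only the diene varies. The other three dienes are `[CH2:5]=[CH:6]/[CH:3]=[CH:8]/OC` with a methoxy group, `[CH2:5]=[CH:6]/[CH:3]=[CH:8]/C(F)(F)F` with a trifluoromethyl group and `[CH2:5]=[CH:6]/[CH:3]=[CH:8]/F` with a fluoro group. In every member the group stands on C8, the diene carbon that bonds to the brominated C4. As drawn, the members fall into two pairs. In the methyl and trifluoromethyl members a carbon of the group is bonded to C8, and in the methoxy and fluoro members an oxygen or a fluorine is bonded to it.

The forecaster reasoned that the two carbonyl groups and the bromine would draw density away from C2 and C4, and that any group donating electrons into the diene would lower the barrier. It reasoned that a group withdrawing electrons from the diene would raise the barrier. The forecaster judged that the methoxy group would donate most strongly through its oxygen lone pair, and that this member would have the lowest barrier. The forecaster expected that the methyl member would come next, with a weak donation from a small group. The forecaster argued that the inductive pull of fluorine would largely cancel the donation from its lone pairs, and that the fluoro diene would behave close to an unsubstituted one, with a barrier above that of the methyl member. The forecaster expected that the trifluoromethyl group would withdraw strongly and add a penalty by its size against the bromine, and that both effects would give this member the highest barrier.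

Energies enter here: the level here is ωB97M-V/def2-TZVP//B3LYP-D3(BJ)/def2-SVP in the gas phase and the kind of energy electronic energy, save where another is named; a barrier is measured from the separated molecules. Each member's transition state is the exo one; the endo paths are not compared here.

Now the barriers. The blind forecast that the barriers would rise in the order the methoxy member, the methyl member, the fluoro member and the trifluoromethyl member holds: in rising order of the barrier in electronic energy above the separated molecules at ωB97M-V/def2-TZVP//B3LYP-D3(BJ)/def2-SVP in the gas phase: the methoxy member, 13.2 kcal/mol; the methyl member, 14.5 kcal/mol; the fluoro member, 17.0 kcal/mol; the trifluoromethyl member, 20.0 kcal/mol. The four members cover a range of 6.8 kcal/mol between the lowest and the highest value of the barrier in electronic energy above the separated molecules at ωB97M-V/def2-TZVP//B3LYP-D3(BJ)/def2-SVP in the gas phase in the series.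

Now the reaction energies. In rising order of the reaction energy in electronic energy between the separate, relaxed molecules of the two sides at ωB97M-V/def2-TZVP//B3LYP-D3(BJ)/def2-SVP in the gas phase: the fluoro member, -44.7 kcal/mol; the methyl member, -43.2 kcal/mol; the trifluoromethyl member, -41.8 kcal/mol; the methoxy member, -39.5 kcal/mol.

Does the reaction energy go along with the barrier here?

Among the four members, in four of the six pairs that differ in both, the lower barrier in electronic energy above the separated molecules at ωB97M-V/def2-TZVP//B3LYP-D3(BJ)/def2-SVP in the gas phase goes with the higher reaction energy between the separate, relaxed molecules of the two sides, in the other two with the lower: the two do not go one way together.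

Next come the distances of the forming bonds at the transition state. The optimised structures have a C5-C2 distance of 1.98 Å at the transition state of the methyl member and a C5-C2 distance of 1.98 Å at the transition state of the methoxy member. The members with fluorine in the group on C8 show a C5-C2 distance of 2.09 Å at the transition state of the fluoro member and a C5-C2 distance of 2.06 Å at the transition state of the trifluoromethyl member.

Does the C5-C2 distance go along with the barrier?

Among the four members, in every pair that differs in both, the lower barrier in electronic energy above the separated molecules at ωB97M-V/def2-TZVP//B3LYP-D3(BJ)/def2-SVP in the gas phase goes with the shorter C5-C2 distance at the transition state; in two further pairs the barrier differs though that distance does not.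

Now C8-C4 at the transition state. In rising order of the length of C8-C4 at the transition state: the fluoro member, 2.42 Å; the trifluoromethyl member, 2.46 Å; the methyl member, 2.69 Å, and the methoxy member, 2.70 Å, about the same.

Does this distance go along with the barrier?

Among the four members, in four of the five pairs that differ in both, the lower barrier in electronic energy above the separated molecules at ωB97M-V/def2-TZVP//B3LYP-D3(BJ)/def2-SVP in the gas phase goes with the longer C8-C4 distance at the transition state, in the other one with the shorter; in one further pair the barrier differs though that distance does not.

The bond orders are of Wiberg's kind, in the IAO basis, at B3LYP-D3(BJ)/def2-SVP. In these terms, the two forming bonds have made 35% of their change in bond order on average at the transition state of the methyl member, and the two forming bonds have made 34% of their change in bond order on average at the transition state of the methoxy member. The two forming bonds have made 36% of their change in bond order on average at the transition state of the fluoro member, and the two forming bonds have made 37% of their change in bond order on average at the transition state of the trifluoromethyl member. Placed on the whole path, the transition state is early in all four members.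

Which of the two forming bonds has come further at the saddle point? At the transition state of the methoxy member, C8-C4 is less advanced than C5-C2, and C5-C2 is further along than C8-C4 at the transition state of the trifluoromethyl member.

The remaining quantity is how evenly the two bonds change. In rising order of the synchronicity at the transition state: the methoxy member, 0.47; the methyl member, 0.55; the fluoro member, 0.75, and the trifluoromethyl member, 0.75, about the same.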